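Let us put the step on the board: `C[C:3]1=[C:7](c2ccc([N+](=O)[O-])cc2)[CH2:5][CH:11]=[CH:1][CH2:10]1>>C[c:3]1[c:7](-c2ccc([N+](=O)[O-])cc2)[cH:5][cH:11][cH:1][cH:10]1.[H][H]`. The forecaster pictured one single motion in which both departing hydrogens would leave the ring and no radicals would appear.

The step drawn here, read from left to right, is a loss of dihydrogen from a cyclohexa-1,4-diene to an arene.

Before we follow that thought, let us read the drawing slowly. The ring has six carbons. C3 carries the methyl group and C7 carries the nitrophenyl group, and these two atoms share one double bond of the ring. The other double bond sits at C1-C11. C5 and C10 are the two saturated carbons, and each carries two hydrogens. C5 stands next to C7, and C10 stands next to C3. H5-C5 breaks, C10-H10 breaks and H5-H10 forms, so two bonds break and one forms. The second hydrogen on each of those carbons stays on the ring.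

Now let us walk through the forecaster's reasoning. The forecaster reasoned that the substituents would be spectators to the bond changes. It thought that the two leaving hydrogens would stand in electronically similar places, one beside the methyl-bearing carbon and one beside the aryl-bearing carbon. The two breaking bonds should therefore stretch by roughly the same amount. The forecaster argued that two carbon-hydrogen bonds, which it mistook for strong ones although they are doubly allylic and weak for their kind, would have to loosen before the new ring and the new bond could pay anything back. That debt should set the barrier. It thought that the nitrophenyl group would gain conjugation with the new ring and should shave a little from that barrier. The remote nitro group should change little. Since the overall energy change should be mild, the transition state should lie roughly midway between the two ends. The forecaster concluded that both breaking bonds would reach one common length and that the transition state would be central. It judged the barrier from that same debt.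

So let us turn to the energies and ask how high the climb is. Unless something else is named, an energy here is an electronic energy at ωB97M-V/def2-TZVP on geometries from B3LYP-D3(BJ)/def2-SVP in the gas phase, and a barrier is counted from the reactant at its lowest located minimum. For the step as a whole, the calculation returns a 1.8 kcal/mol reaction energy in electronic energy between the separate, relaxed molecules of the two sides at ωB97M-V/def2-TZVP//B3LYP-D3(BJ)/def2-SVP in the gas phase. For the climb to the saddle point we then have a barrier in electronic energy above the reactant at its lowest located minimum at ωB97M-V/def2-TZVP//B3LYP-D3(BJ)/def2-SVP in the gas phase that comes to 49.8 kcal/mol. The blind forecast of 43.0 kcal/mol for the barrier in electronic energy above the reactant at its lowest located minimum at ωB97M-V/def2-TZVP//B3LYP-D3(BJ)/def2-SVP in the gas phase came out 6.8 kcal/mol too low.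

Next we take the geometry, one side of the ring at a time, beginning at C5. We start from H5-C5 at 1.11 Å at the reactant end of the path and then reach H5-C5 at 1.51 Å at the transition state. The forecast of 1.45 Å for H5-C5 came out 0.06 Å too short, which counts as a hit.

Let us cross the ring to C10. Here we start from C10-H10 at 1.11 Å at the reactant end of the path and then arrive at C10-H10 at 1.51 Å at the transition state. On this side, the forecast of 1.45 Å for C10-H10 came out 0.06 Å too short, which counts as a hit. Side by side, H5-C5 at the transition state, 1.51 Å, and C10-H10, 1.51 Å, are about the same. Between the two hydrogens the saddle point has H5-H10 at 1.02 Å at the transition state, on the way to H5-H10 at 0.76 Å at the product end of the path.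

Lengths are one ruler, and we want a second one. By bond order is meant the Wiberg bond order in the IAO basis, by charge the IAO charge, at B3LYP-D3(BJ)/def2-SVP. For the three bonds that are drawn as forming or breaking, the saddle point has H5-H10 with a bond order of 0.43 at the transition state, H5-C5 with a bond order of 0.45 and C10-H10 with a bond order of 0.45. Going around the ring, we find C5-C7 with a bond order of 1.15, C5-C11 with a bond order of 1.21 and C3-C10 with a bond order of 1.16. The remaining ring bonds on our board are C10-C1 with a bond order of 1.21, C7-C3 with a bond order of 1.60 and C1-C11 with a bond order of 1.68.

Let us also write the charges on the board, each atom at both points. One departing hydrogen shows a charge of 0.14 e on H5 at the reactant end of the path, then a charge of 0.03 e on H5 at the transition state. Its partner shows a charge of 0.13 e on H10 at the reactant end of the path, then a charge of 0.03 e on H10 at the transition state. One of the two ring carbons shows a charge of -0.24 e on C5 at the reactant end of the path, then a charge of -0.15 e on C5 at the transition state. The other shows a charge of -0.24 e on C10 at the reactant end of the path, then a charge of -0.16 e on C10 at the transition state.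

That leaves the look of the path and of its summit. Along the path the bonds change in one stage. Along the path C10-H10 and H5-C5 change together. For the evenness of the changes, the calculation gives a synchronicity of 0.94 at the transition state. At the transition state, C10-H10 and H5-C5 are about equally far along. Now we ask how far each bond has come. H5-H10 stands at 43% of its change in bond order at the transition state. H5-C5 stands at 51% of its change in bond order. C10-H10 stands at 51% of its change in bond order. On average the three forming and breaking bonds stand at 49% of their change in bond order. The blind forecast that the transition state would be central holds: this is a central transition state.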